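What happens to this ring opening when the formyl group on the benzene ring is replaced by a fluorine?

Let us begin with the drawing of the formyl member: `O=Cc1cc2[c:9]([C:10](=[O:3])[O-:8])[n:5][o:7][c:2]2cc1F>>O=Cc1cc([C:9]#[N:5])[c:2]([O-:7])cc1F.[C:10](=[O:3])=[O:8]`. A five-membered ring is fused to a benzene ring. C9 carries the carboxylate group, whose carbon is C10 and whose oxygens are O3 and O8. C9 is also joined to N5, N5 to O7, and O7 to the ring-fusion carbon C2. Two bonds break: C10-C9 and N5-O7. C9 and N5 end as a cyano group, O7 ends with the negative charge, and C10 leaves as carbon dioxide.

The fluoro member, `[O:3]=[C:10]([O-:8])[c:9]1[n:5][o:7][c:2]2cc(F)c(F)cc12`, differs in one group: where the formyl group stands, it has a fluorine. That ring carbon is para to C2. It is no reacting atom and no neighbour of one. Both members also share the fluorine on the next ring carbon.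

So the change sits further off, out on the benzene ring. What does it do to the barrier? Does it alter how the two bonds break? And where does each reaction end?

For the energies, unless something else is named, an energy here is an electronic energy at ωB97M-V/def2-TZVP on geometries from B3LYP-D3(BJ)/ma-def2-SVP (with p functions on hydrogen) in a conductor-like polarizable continuum model of acetonitrile and a barrier is counted from the reactant at its lowest located minimum; the geometries were optimised in that medium too. In the calculation, with the one group swapped, from the formyl member to the fluoro member the barrier in electronic energy above the reactant at its lowest located minimum at ωB97M-V/def2-TZVP//B3LYP-D3(BJ)/ma-def2-SVP (with p functions on hydrogen) in a conductor-like polarizable continuum model of acetonitrile goes up by 4.4 kcal/mol, from 23.4 kcal/mol to 27.8 kcal/mol.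

Now the two transition states, one bond at a time; the bond orders are of Wiberg's kind, in the IAO basis, at B3LYP-D3(BJ)/ma-def2-SVP (with p functions on hydrogen). The swapped group is para to C2, and C2 carries O7. The bond to ask about then is N5-O7. How far has it come in each member, and how evenly do the two breaking bonds change? The two members are about the same in the mean share of their change in bond order that the two breaking bonds have made, the share of its change in bond order that N5-O7 has made and the synchronicity, all at the transition state.

Then C10-C9, the bond to the carboxylate carbon: how far has it come? C10-C9 stands at 40% of its change in bond order at the transition state of the formyl member, and C10-C9 stands at 45% of its change in bond order at the transition state of the fluoro member.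

Within each member, which of the two bonds has come further? At the transition state of the formyl member, N5-O7 is further along than C10-C9, and at the transition state of the fluoro member, C10-C9 is less advanced than N5-O7.

And the position along the path? The transition state is central in both members.

Where does each reaction end, once carbon dioxide and the opened anion stand apart? The reaction energy in electronic energy between the separate, relaxed molecules of the two sides at ωB97M-V/def2-TZVP//B3LYP-D3(BJ)/ma-def2-SVP (with p functions on hydrogen) in a conductor-like polarizable continuum model of acetonitrile for the formyl member, -31.2 kcal/mol, is lower than that for the fluoro member, -24.0 kcal/mol.

Finally, how do the two barriers compare at the level used for the geometries? The barrier in electronic energy above the reactant at its lowest located minimum at B3LYP-D3(BJ)/ma-def2-SVP (with p functions on hydrogen) in a conductor-like polarizable continuum model of acetonitrile for the formyl member, 15.4 kcal/mol, is lower than that for the fluoro member, 20.0 kcal/mol.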